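The forecaster thought first of the polarized run of carbon, sulfur and oxygen in the left-hand molecule. The step as drawn is `C1CC1[C:3](C1CC1)=[S+:4][O-:9].C[C:2]#[C:6]Br>>C[C:2]1=[C:6](Br)[C:3](C2CC2)(C2CC2)[S:4][O:9]1`. As drawn, from left to right, this step is a 1,3-dipolar cycloaddition of a sulfine (a thiocarbonyl oxide) to an alkyne. Partner A is `[O-:9][S+:4]=[C:3](C1CC1)C1CC1`, which bears C3, S4 and O9, and partner B is `C[C:2]#[C:6]Br`, which bears C2 and C6.

Start with what the drawing shows. C3 carries two cyclopropyl groups and a double bond to S4, and S4 carries O9. S4 bears the formal positive charge and O9 the formal negative one. In the alkyne, C2 bears the methyl group and C6 the bromine. Two bonds must form, C3-C6 and O9-C2, and they close a five-membered ring holding C3, S4, O9, C2 and C6. C3-S4 drops to a single bond, and C2 and C6 end up joined by a double bond in the ring.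

The forecaster reasoned that the two cyclopropyl groups would feed electron density into C3. The bromine should polarize the alkyne and make C6 the better site for that carbon. The forecaster expected the oxygen end to bond to C2 and that bond to lag. It expected C3-C6 to be clearly the shorter of the two contacts at the saddle point. Both contacts should still be well extended and the alkyne only partly bent at that point. The forecaster expected the step to release considerable energy, and it concluded that the transition state would be central all the same.

For the barrier, the forecaster judged the alkyne not strongly activated. It thought the bromine would add little activation and the methyl group would donate only weakly. The forecaster assumed that the groups on C3 would make the approach to C6 harder. It argued that an entropic penalty would add to that, even when counted from the complex. From these points the forecaster inferred a figure for the barrier.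

Now to the computed structures. The path has a single stage. The optimised saddle point has C3-C6 at 2.33 Å at the transition state, and the forecast of 2.22 Å for C3-C6 is 0.11 Å shorter than the calculated value and counts as a hit. For the carbon-oxygen contact the same structure has O9-C2 at 2.14 Å; the forecast of 2.55 Å for O9-C2 is 0.41 Å longer than the calculated value. The forecast that C3-C6 would be clearly the shorter contact does not hold: it is the longer of the two. The product has C3-C6 at 1.52 Å at the product end of the path and O9-C2 at 1.37 Å.

How far have the bonds come at the saddle point? By bond order is meant the Wiberg bond order in the IAO basis, by charge the IAO charge, at B3LYP-D3(BJ)/def2-SVP. The bond order of C3-C6 at the transition state, 0.28, and that of O9-C2, 0.28, are about the same. The bonds already present among the reacting atoms stand at a C3-S4 bond order of 1.26 at the transition state, a C6-C2 bond order of 2.41 and an O9-S4 bond order of 1.12. C3-C6 has made 28% of its change in bond order, and O9-C2 has made 27% of its change in bond order. The pair shows a synchronicity of 0.97 at the transition state. The two forming bonds have made 27% of their change in bond order on average at the transition state. On where the saddle point lies along the path, the blind forecast that the transition state would be central does not hold: the saddle point is early.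

What happens to the charge? The carbon end of the sulfine has -0.17 e on C3 at the reactant end of the path and -0.08 e on C3 at the transition state. Its oxygen end has -0.81 e on O9 at the reactant end of the path and -0.71 e on O9 at the transition state. On the alkyne, the bromine-bearing carbon has -0.24 e on C6 at the reactant end of the path and -0.26 e on C6 at the transition state. The methyl-bearing carbon has -0.02 e on C2 at the reactant end of the path and 0.06 e on C2 at the transition state. Partner A has given up 0.03 e of charge at the transition state, and partner B has taken up 0.03 e of charge at the transition state.

Next comes the energy side, where energies are given in free energy (harmonic, 1 M) at ωB97M-V/def2-TZVP//B3LYP-D3(BJ)/def2-SVP in the gas phase, unless something else is named, and a barrier is counted from the complex of the two partners. Partner A brings the HOMO of partner A at -6.0 eV at B3LYP-D3(BJ)/def2-SVP and the LUMO of partner A at -1.7 eV at B3LYP-D3(BJ)/def2-SVP. Partner B brings the HOMO of partner B at -6.9 eV at B3LYP-D3(BJ)/def2-SVP and the LUMO of partner B at 0.3 eV at B3LYP-D3(BJ)/def2-SVP. Which pairing of orbitals lies closer? The gap from the HOMO of partner B to the LUMO of partner A at B3LYP-D3(BJ)/def2-SVP, 5.2 eV, is smaller than the gap from the HOMO of partner A to the LUMO of partner B at B3LYP-D3(BJ)/def2-SVP, 6.3 eV.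

Getting both molecules into their saddle-point shapes has a price. The electronic distortion energy of partner A at B3LYP-D3(BJ)/def2-SVP in the gas phase, 14.8 kcal/mol, and that of partner B, 14.3 kcal/mol, are about the same. Set against that price is an electronic interaction energy of -15.8 kcal/mol between the two distorted partners at the transition state at B3LYP-D3(BJ)/def2-SVP in the gas phase.

Across the whole step the calculation has a -41.9 kcal/mol reaction energy in free energy (harmonic, 1 M) between the minima at the two ends of the path at ωB97M-V/def2-TZVP//B3LYP-D3(BJ)/def2-SVP in the gas phase. For the climb itself, one figure to note is a 13.2 kcal/mol barrier in electronic energy above the separated molecules at B3LYP-D3(BJ)/def2-SVP in the gas phase. The figure a chemist plans around is a 31.8 kcal/mol barrier in free energy (harmonic, 1 M) above the complex of the two partners at ωB97M-V/def2-TZVP//B3LYP-D3(BJ)/def2-SVP in the gas phase. The blind forecast of 29.0 kcal/mol for the barrier in free energy (harmonic, 1 M) above the complex of the two partners at ωB97M-V/def2-TZVP//B3LYP-D3(BJ)/def2-SVP in the gas phase lies 2.8 kcal/mol under the calculated value.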